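For the step `COC(OC)[C:1]1=[CH:9][C:6](=O)[CH2:4]1>>COC(OC)[C:1]([CH:9]=[C:6]=O)=[CH2:4]`, how does the path run from the reactant end to the product end, and how high is its barrier?

Four carbons make up the drawn ring. Two methoxy groups sit on one carbon outside that ring, and this carbon is bonded to C1. C1 is joined to the methylene carbon C4 and, by the drawn double bond, to C9, which bears one hydrogen. C6 is the carbonyl carbon, bonded to both C9 and C4. The bond drawn to break is C6-C4. C6-C9 rises to a double bond, C1-C4 rises to a double bond, and C9-C1 drops to a single bond. As drawn, from left to right, this step is an electrocyclic ring opening of a cyclobutenone to a vinylketene.

The forecaster expected the saturated dimethoxymethyl group to have a small influence on the barrier. It reasoned that the cost would lie in cleaving a full carbon-carbon single bond at an unsubstituted methylene end. The methylene carbon should also have to rotate out of the ring plane. The forecaster argued that bond breaking and pi-bond formation would proceed in step, and it concluded that the transition state should sit roughly midway. It judged reactant and product to be not far apart in energy, so that neither an early nor a late placement would be favoured. The forecaster pictured a single pericyclic event with one transition state and no intermediate.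

Barriers are counted from the minimum at the reactant end of the path; unless something else is named they are given in electronic energy, in the gas phase, at B3LYP-D3(BJ)/def2-SVP. Bond orders are Wiberg bond orders in the IAO basis.

The bond to watch is C6-C4: at 6% of the stretch of the path in which the bonds change the electronic energy at B3LYP-D3(BJ)/def2-SVP in the gas phase is 8.9 kcal/mol above the minimum at the reactant end of the path, with C6-C4 at 1.70 Å (bond order 0.85).

Where does the transition state lie? The transition state comes at 54% of the stretch of the path in which the bonds change. For C6-C4, C6-C4 reaches half of its change at 51% of that stretch. On the placing of this saddle point, the blind forecast that the transition state would be central holds: judged by how far the bond change has come at the transition state, 54% (under 40% early, over 60% late), the transition state is central; the per cent of the stretch says where it lies on the way, which is another measure.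

How high is the saddle point? The calculation gives a barrier of 27.7 kcal/mol in electronic energy above the minimum at the reactant end of the path at ωB97M-V/def2-TZVP//B3LYP-D3(BJ)/def2-SVP in the gas phase, and the path itself has a barrier of 24.8 kcal/mol in electronic energy above the minimum at the reactant end of the path at B3LYP-D3(BJ)/def2-SVP in the gas phase. The blind forecast of 31.0 kcal/mol for the barrier in electronic energy above the minimum at the reactant end of the path at B3LYP-D3(BJ)/def2-SVP in the gas phase lies 6.2 kcal/mol over the calculated value.

As for the shape of the profile, the blind forecast that the path would run in one stage holds: the path has a single stage.

On the descent, look again at C6-C4: at 76% of the stretch of the path in which the bonds change the electronic energy at B3LYP-D3(BJ)/def2-SVP in the gas phase is 19.5 kcal/mol above the minimum at the reactant end of the path, with C6-C4 at 2.26 Å (bond order 0.23).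

At 76% of that stretch the path is not yet at its end: the energy there lies 24.5 kcal/mol above the minimum at the product end of the path. The step has a reaction energy in electronic energy between the minima at the two ends of the path at B3LYP-D3(BJ)/def2-SVP in the gas phase that comes to -5.0 kcal/mol.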